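B: What does it cost to get from left to right here: `CC(=O)O/[CH:6]=[CH:2]/[CH2:8][SiH3:5]>>CC(=O)O[C@H:6]([CH:2]=[CH2:8])[SiH3:5]`?

A: As drawn, from left to right, this step is a 1,3-silyl shift of an allylsilane. Read the drawing. In the reactant, Si5 is bonded to the methylene carbon C8, C8 is joined to C2, and C2 is double-bonded to C6. In the product, Si5 is bonded to C6 instead. So Si5-C6 forms and Si5-C8 breaks. C2-C6 drops to a single bond, and C8-C2 rises to a double bond.

B: What stands on the reacting atoms?

A: C6 bears the ester oxygen and one hydrogen, C2 bears one hydrogen, C8 bears two hydrogens, and Si5 bears three hydrogens. The silyl group has to change carbons, with C2 between them.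

B: Then take the saddle point. How long are the two bonds to silicon there?

A: The optimised structure has Si5-C6 at 2.31 Å and Si5-C8 at 2.33 Å at the transition state. For comparison, the ends of the path have an Si5-C8 distance of 1.90 Å at the reactant end of the path and an Si5-C6 distance of 1.93 Å at the product end of the path. For the next question, the charges are IAO charges and the bond orders are of Wiberg's kind, in the IAO basis, at B3LYP-D3(BJ)/def2-SVP.

B: Does the picture from the distances carry over to the bond orders? Which of the two bonds has come further?

A: Here the structure has an Si5-C6 bond order of 0.26 at the transition state and an Si5-C8 bond order of 0.26. In terms of change, Si5-C6 has made 29% of its change in bond order, whereas Si5-C8 has made 74% of its change in bond order. At the transition state, Si5-C8 is further along than Si5-C6.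

B: And where does that place the saddle point between reactant and product? Is there any intermediate on the way?

A: The two forming and breaking bonds have made 51% of their change in bond order on average at the transition state, and the saddle point is central. The path runs in one stage.

B: Which way does charge move on the atoms involved?

A: Silicon carries a charge of 0.63 e on Si5 at the reactant end of the path and then a charge of 0.74 e on Si5 at the transition state. The receiving carbon has a charge of 0.02 e on C6 at the reactant end of the path and then a charge of -0.10 e on C6 at the transition state.

B: Now back to my opening question. How high is the pass?

A: The setting, unless another is named: electronic energy, B3LYP-D3(BJ)/def2-TZVP//B3LYP-D3(BJ)/def2-SVP, the gas phase, with a barrier measured from the minimum at the reactant end of the path. The climb comes out as a barrier of 51.2 kcal/mol at B3LYP-D3(BJ)/def2-TZVP//B3LYP-D3(BJ)/def2-SVP in the gas phase, in electronic energy, above the minimum at the reactant end of the path.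

B: And where does the step end?

A: The calculation closes the step with a 1.9 kcal/mol reaction energy at B3LYP-D3(BJ)/def2-TZVP//B3LYP-D3(BJ)/def2-SVP in the gas phase, in electronic energy, between the minima at the two ends of the path.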